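Only the structures, the bonds that change, the level and the medium lay before the forecaster, and no number of the calculation was among them. The reaction as drawn is `[C:4](=[CH2:2])(c1ccc(cc1)OC)c1cc(SC)nc(SC)c1.C[N:7](C)[CH2:9]>>c1c(SC)nc(SC)cc1[C:4]([CH2:2][CH2:9][N:7](C)C)c1ccc(cc1)OC`. The drawing shows an attack of a carbon radical on the methylene end of a vinyl arene. In the substrate, C4 bears the methoxyphenyl ring and the pyridine ring with its two methylthio groups, and C2 is the methylene end of the double bond. In the radical, C9 is the carbon bonded to N7. The bond C2-C9 forms, and C2-C4 becomes single.

The forecaster reasoned that the unpaired electron at C4 should spread into both rings. It thought that the radical should be strongly nucleophilic, because the nitrogen lone pair would raise the energy of its singly occupied orbital. The forecaster expected polar effects to help the step modestly. It judged that a new carbon-carbon sigma bond and a doubly benzylic radical would make the step strongly exothermic, and it inferred an early transition state with a long forming bond. The forecaster assumed a small intrinsic barrier for the addition. It reasoned that the two partners should gain stabilisation from dispersion contact with the large ring surface. Some of that stabilisation would be given up as the radical moved to C2. The rest should persist at the transition state, since the fragment would stay close to the substrate. Twisting should cost little conjugation, since the diaryl alkene would be twisted beforehand. The forecaster concluded that high exothermicity and a nucleophilic radical should place C2-C9 in the longer part of the range for an early transition state.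

Energies are gas-phase electronic energy, counted from the complex of both partners. OrbMol v2 (a neural network potential) gave both geometries and energies. The calculation gives the step a barrier of 5.1 kcal/mol. The blind guess of 6.0 kcal/mol for the barrier lies 0.9 kcal/mol over the calculated value. For the whole step, the optimised structures yield a reaction energy of -23.8 kcal/mol, between the minima at either end. Just one starting arrangement and conformer of the partners was followed.

Turning to geometry, the double bond of the substrate and the bond from nitrogen to the radical carbon appear as C2-C4 at 1.33 Å at the path's reactant end and N7-C9 at 1.38 Å in the path's first minimum. The product shows C2-C9 measuring 1.55 Å at the end of the path, C2-C4 at 1.50 Å at the product end of the path and N7-C9 at 1.45 Å at the product end of the path. The saddle point has a C2-C4 distance of 1.36 Å in the transition structure and N7-C9 at 1.37 Å at the transition state. The forming bond there shows a C2-C9 length of 2.37 Å at the saddle point. The forecast of 2.37 Å for C2-C9 is exactly the calculated value. The potential stands in for ωB97M-V in def2-TZVPD.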